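Notes to self: what sits at the reacting atoms in `CCO[C:4](=[O:3])[CH2:8][SiH:5](C)C>>CCO[C:4]([O:3][SiH:5](C)C)=[CH2:8]`. C4 is the carbonyl carbon of an ethyl ester. It carries the doubly bonded O3, the ethoxy group through a single-bonded oxygen, and the methylene carbon C8. C8 has two hydrogens and stands between C4 and Si5. Si5 carries two methyl groups and one hydrogen, so the reactant is an ethyl ester with a dimethylsilyl group on the carbon next to the carbonyl group. O3 is the end atom of the carbonyl group and has no substituent of its own. As drawn, the reactant has no bond between Si5 and O3, and every atom is neutral.

The step drawn here, read from left to right, is a 1,3-shift of a silyl group from carbon to oxygen.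

Four bonds change, all among Si5, C8, C4 and O3. Si5-C8 breaks. Si5-O3 forms. C8-C4 rises to a double bond, and C4-O3 drops to a single bond. The ethoxy group stays on C4 and plays no part in the list of changing bonds. The two methyl groups and the hydrogen stay on Si5, and the two hydrogens stay on C8. One molecule stands on each side of the arrow, and the atoms on the two sides are the same, so the product is an isomer of the reactant. New in the product is a terminal methylene, C8, doubly bonded to C4, which now bears two singly bonded oxygens: the ethoxy oxygen and O3, the link to the dimethylsilyl group.

B3LYP-D3(BJ)/def2-SVP, gas phase, for energies, geometries and harmonic frequencies alike; in this class one molecule passes through the saddle point, and both barriers count from the reactant at its lowest located minimum. Vibrations keep half a quantum each even at absolute zero: the zero-point energy; its change on the way to the saddle point goes into the barrier. A correction of -0.8 kcal/mol leads from 38.4 kcal/mol in electronic energy to 37.6 kcal/mol with zero-point energy. Over 135 counted reactions of the class: a median of -1.0 kcal/mol, -1.2 kcal/mol to -0.8 kcal/mol for four in five. Taking 1.0 kcal/mol off the electronic barrier of each of these reactions gave the one with zero-point energy to within 0.2 kcal/mol in at least four cases in five: the margin to keep. Here: 38.4 kcal/mol less 1.0 kcal/mol leaves 37.4 kcal/mol, against 37.6 kcal/mol computed: 0.2 kcal/mol apart, inside the margin.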